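The bonds to watch in `O=[C:3]1[CH2:6][C@H:8](c2c(F)c(F)c(F)c(F)c2F)[O:1]1>>O=[C:3]=[O:1].Fc1c(F)c(F)c([CH:8]=[CH2:6])c(F)c1F` are C6-C3, C8-O1, C6-C8 and O1-C3. As drawn, from left to right, this step is a loss of carbon dioxide from a beta-lactone ([2+2] cycloreversion to an alkene).

The reactant is a single molecule, `O=[C:3]1[CH2:6][C@H:8](c2c(F)c(F)c(F)c(F)c2F)[O:1]1`, and its four-membered ring is built from O1, C3, C6 and C8. Going round the ring, the oxygen O1 is joined to the carbonyl carbon C3, C3 to the methylene carbon C6, C6 to C8, and C8 back to O1. C3 carries a second oxygen, which has no label, as its carbonyl oxygen. The ester group of the molecule lies within the ring, with C3 as its carbon and O1 as its single-bonded oxygen. C6 carries two hydrogens beyond its two ring bonds. C8 carries one hydrogen and a pentafluorophenyl group, a benzene ring with fluorine on all five of its free positions. C8 is the one stereocentre of the molecule, drawn with a single defined configuration.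

Two ring bonds break, and they are the opposite pair: C6-C3, a carbon-carbon bond, and C8-O1, a carbon-oxygen bond. The other two ring bonds remain, and each rises to a double bond: C6-C8 and O1-C3. The hydrogens and fluorines keep their partners, and the pentafluorophenyl group stays on C8.

The products are two molecules. One is carbon dioxide, `O=[C:3]=[O:1]`, in which C3 has double bonds to O1 and to the unlabelled oxygen. The other is pentafluorostyrene, `[CH2:6]=[CH:8]c1c(F)c(F)c(F)c(F)c1F`, whose new double bond joins a terminal methylene carbon, C6, to C8, which bears one hydrogen and the pentafluorophenyl group. C8 is no longer a stereocentre.

B3LYP-D3(BJ)/def2-SVP for energies, geometries and harmonic frequencies alike, an ideal gas at 298.15 K and 1 atm; in this class one molecule passes through the saddle point, and barriers count from the reactant at its lowest located minimum. Added here are the changes in zero-point energy and thermal enthalpy and the entropy term, which is minus the temperature times the change in entropy. In electronic energy 34.1 kcal/mol, in free energy 30.8 kcal/mol: this reaction's correction comes to -3.3 kcal/mol. By itself the entropy term is -1.1 kcal/mol: on one molecule's way to the saddle point, translation and nearly all rotation stay as they were. 170 reactions counted for the class: a median correction of -2.9 kcal/mol, four in five between -3.4 kcal/mol and -2.3 kcal/mol; here it lies inside that range. Taking 2.9 kcal/mol off the electronic barrier of each of these reactions gave the one in free energy to within 0.6 kcal/mol in at least four cases in five: the margin to keep. Here: 34.1 kcal/mol less 2.9 kcal/mol leaves 31.2 kcal/mol, against 30.8 kcal/mol computed: 0.4 kcal/mol apart, inside the margin. This step's electronic barrier is better taken from ωB97M-V/def2-TZVP, which on the same geometries gives 41.4 kcal/mol.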